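In both reactions the alcohol `[OH:1][CH2:5]C(F)F` carries a difluoromethyl group on C5, the carbon that also bears H5 and the hydroxyl oxygen O1. The aldehyde partner is `[O:6]=[CH:9]c1cccc(F)c1` in one member and `[O:6]=[CH:9]c1ccccc1Cl` in the other, and in each the formyl carbon C9 is bonded to O6 and to the ring. The two reactions as drawn are `FC(F)[CH2:5][OH:1].Fc1cccc([CH:9]=[O:6])c1>>FC(F)[CH:5]=[O:1].Fc1cccc([CH2:9][OH:6])c1` and `FC(F)[CH2:5][OH:1].Clc1ccccc1[CH:9]=[O:6]>>FC(F)[CH:5]=[O:1].Clc1ccccc1[CH2:9][OH:6]`. H5 passes from C5 to C9 while H1 passes from O1 to O6. Two bonds form, H5-C9 and H1-O6, and two break, H5-C5 and O1-H1. C5-O1 rises to a double bond and C9-O6 drops to a single bond.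

The alcohol side is identical in the pair, and the one change lies in the group on C9, an atom that gains a bond. In the 2-chlorophenyl group the chlorine stands on the ring carbon next to the one bonded to C9. In the 3-fluorophenyl group the fluorine has one ring carbon between it and the ring carbon bonded to C9.

The forecaster reasoned that the barrier would depend mainly on how electron-poor C9 would be. It reasoned that the chlorine would pull strongly on C9 through its proximity. The forecaster expected the chlorine to twist the formyl group partly out of the ring plane and to leave C9 more electrophilic. The fluorine at the meta position would act only through a weaker inductive pull over a longer path. The forecaster concluded that the 2-chlorophenyl member would have the lower barrier and guessed a figure for the gap.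

Unless something else is named, barriers are counted from the separated molecules and given in electronic energy, in the gas phase, at ωB97M-V/def2-TZVP//B3LYP-D3(BJ)/def2-SVP. The blind forecast that the 2-chlorophenyl member would have the lower barrier holds: the barrier in electronic energy above the separated molecules at ωB97M-V/def2-TZVP//B3LYP-D3(BJ)/def2-SVP in the gas phase for the 3-fluorophenyl member, 34.2 kcal/mol, is higher than that for the 2-chlorophenyl member, 31.6 kcal/mol. On the size of the gap, the blind forecast of 1.5 kcal/mol for the gap by which the 2-chlorophenyl member would lie below the other, both barriers taken in electronic energy above the separated molecules at ωB97M-V/def2-TZVP//B3LYP-D3(BJ)/def2-SVP in the gas phase, came out 1.1 kcal/mol too small, which counts as a hit. The barrier in electronic energy above the separated molecules at ωB97M-V/def2-TZVP//B3LYP-D3(BJ)/def2-SVP in the gas phase of the 2-chlorophenyl member lies 2.6 kcal/mol below that of the 3-fluorophenyl member.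

At the two transition states, charges are IAO charges and bond orders are Wiberg bond orders in the IAO basis, at B3LYP-D3(BJ)/def2-SVP. The varied group stands on C9. The bonds to ask about next are H5-C9 and its partner H5-C5. H5-C5 and H5-C9 are about equally far along at the transition state of the 3-fluorophenyl member, and at the transition state of the 2-chlorophenyl member, H5-C5 and H5-C9 are about equally far along. The oxygen side of the exchange holds H1-O6 and O1-H1. H1-O6 and O1-H1 are about equally far along at the transition state of the 3-fluorophenyl member, and at the transition state of the 2-chlorophenyl member, H1-O6 and O1-H1 are about equally far along. As for its place on the path, the transition state is central in both members. Across the reacting atoms and bonds, the two members are about the same in the mean share of their change in bond order that the four forming and breaking bonds have made, the charge on H5, the charge on C5, the charge on O1, the charge on H1, the charge on C9, the charge on O6 and the synchronicity, all at the transition state.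

At the end of the step, with `O=CC(F)F` formed in both members, the reaction energy in electronic energy between the separate, relaxed molecules of the two sides at ωB97M-V/def2-TZVP//B3LYP-D3(BJ)/def2-SVP in the gas phase for the 2-chlorophenyl member, 9.0 kcal/mol, is lower than that for the 3-fluorophenyl member, 10.7 kcal/mol. For comparison, the barrier in electronic energy above the separated molecules at B3LYP-D3(BJ)/def2-SVP in the gas phase for the 2-chlorophenyl member, 22.7 kcal/mol, is lower than that for the 3-fluorophenyl member, 25.5 kcal/mol.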